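Look at the two partners, and start with what sits on the reacting atoms. In `C[C:9]#[N+:1][S-:5]` you have a methyl group on C9, C9 is triple-bonded to N1, and N1 carries S5 at the end of the chain. N1 bears the positive formal charge and S5 the negative one, and S5 carries no substituent at all. In `[CH2:6]=[N:7]C(F)(F)F` the trifluoromethyl group stands on N7, and N7 is double-bonded to C6, a methylene end with two hydrogens and no other group. That gives you four atoms to watch: C9 and S5 at the two ends of a three-atom chain, C6 and N7 at the two ends of a double bond.

Now write out the step with its labels: `C[C:9]#[N+:1][S-:5].FC(F)(F)[N:7]=[CH2:6]>>C[C:9]1=[N:1][S:5][N:7](C(F)(F)F)[CH2:6]1`. As drawn, from left to right, this step is a 1,3-dipolar cycloaddition of a nitrile sulfide to an imine. This way round is computed here as a rival to the other one; whether partners of these two kinds take it in an experiment is not said here.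

Read the right-hand side of that scheme atom by atom. C9 is joined to C6, and S5 is joined to N7. Count the ring in `C[C:9]1=[N:1][S:5][N:7](C(F)(F)F)[CH2:6]1`: it has five members. Its atoms are C9, N1, S5, N7 and C6. Two bonds form, and you can name them: C9-C6 and S5-N7. C6-N7 drops to a single bond. C9-N1 is drawn triple on the left and double on the right. The methyl group stays on C9, the trifluoromethyl group stays on N7, and the formal charges are gone from the drawing.

You need two conventions for the walk along the path. For the energies, unless something else is named, an energy here is an electronic energy at B3LYP-D3(BJ)/def2-SVP in the gas phase, and a barrier is counted from the complex of the two partners. For the bonds, the bond orders are of Wiberg's kind, in the IAO basis and the charges are IAO charges.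

Take the gap between C9 and C6 and the gap between S5 and N7 as your guide: at 25% of the stretch of the path in which the bonds change the electronic energy at B3LYP-D3(BJ)/def2-SVP in the gas phase is 15.0 kcal/mol above the complex of the two partners, with C9-C6 at 2.23 Å (bond order 0.23), S5-N7 at 2.74 Å (0.16). Where does the transition state lie? The transition state comes at 34% of the stretch of the path in which the bonds change. And what do you find between C9 and C6, and between S5 and N7, at that point? At 34% of the stretch of the path in which the bonds change the electronic energy at B3LYP-D3(BJ)/def2-SVP in the gas phase is 15.8 kcal/mol above the complex of the two partners, with C9-C6 at 2.08 Å (bond order 0.37), S5-N7 at 2.67 Å (0.24). What does that make the barrier? The climb comes out as a barrier in electronic energy above the complex of the two partners at B3LYP-D3(BJ)/def2-SVP in the gas phase that comes to 15.8 kcal/mol. Right beside it stands a barrier in electronic energy above the complex of the two partners at ωB97M-V/def2-TZVP//B3LYP-D3(BJ)/def2-SVP in the gas phase that comes to 19.3 kcal/mol.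

How much of their change in bond order have the two forming bonds made by then? The two forming bonds have made 31% of their change in bond order at the transition state, on average: by that measure (under 40% early, over 60% late) it is early; where it lies on the way, in per cent of the stretch, is another measure. The path runs in one stage.

Turn once more to C9 and C6, and to S5 and N7: at 75% of the stretch of the path in which the bonds change the electronic energy at B3LYP-D3(BJ)/def2-SVP in the gas phase is 3.8 kcal/mol below the complex of the two partners, with C9-C6 at 1.56 Å (bond order 0.93), S5-N7 at 2.27 Å (0.65). The point at 75% of that stretch is not the path's end: its energy stands 18.4 kcal/mol above the minimum at the product end of the path. For the whole step you get a -22.2 kcal/mol reaction energy in electronic energy between the minima at the two ends of the path at B3LYP-D3(BJ)/def2-SVP in the gas phase. B3LYP-D3(BJ)/def2-SVP puts this step's reaction energy too high: on the same geometries ωB97M-V/def2-TZVP gives -32.3 kcal/mol.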